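In `COC[N:7]=[N+:2]=[N-:5].C[C:4](C(=O)C(F)(F)F)=[CH2:3]>>COC[N:7]1[N:2]=[N:5][C@:4](C)(C(=O)C(F)(F)F)[CH2:3]1` you have two bonds to make, N7-C3 and N5-C4, and none to break outright. What else changes in the drawing? N7-N2 drops to a single bond, and C3-C4 drops to a single bond. The step drawn here, read from left to right, is a 1,3-dipolar cycloaddition of an azide to an alkene.

Now read the partners atom by atom. In the azide `COC[N:7]=[N+:2]=[N-:5]`, N7 carries the methoxymethyl group, N2 is the central nitrogen and N5 is the terminal one. In the alkene `[CH2:3]=[C:4](C)C(=O)C(F)(F)F`, C3 is the methylene end. C4 carries a methyl group and a carbonyl group, and the carbon of that carbonyl group bears the trifluoromethyl group. Count what joins up: three nitrogens from one partner and two carbons from the other.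

Now look at the product `COC[N:7]1[CH2:3][C@@:4](C)(C(=O)C(F)(F)F)[N:5]=[N:2]1`: N7 is joined to C3, and N5 is joined to C4. That product holds a five-membered ring. Walk round it and you pass N7, N2, N5, C4 and C3, and the drawing has a double bond between N2 and N5. The methoxymethyl, methyl and trifluoromethyl groups come through the drawing unchanged, and none of their bonds is on your list.

For the numbers, keep this in mind: unless something else is named, an energy here is an electronic energy at B3LYP-D3(BJ)/def2-SVP in the gas phase, and a barrier is counted from the complex of the two partners. For the bonds, the bond orders are of Wiberg's kind, in the IAO basis and the charges are IAO charges.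

Keep your eye on N7 and C3, and on N5 and C4. At 1% of the stretch of the path in which the bonds change the electronic energy at B3LYP-D3(BJ)/def2-SVP in the gas phase is 5.1 kcal/mol above the complex of the two partners, with N7-C3 at 2.47 Å (bond order 0.08), N5-C4 at 2.80 Å (0.03).

Where does the transition state lie? The transition state lies at 44% of the stretch of the path in which the bonds change. How far have the two forming bonds come by then? The two forming bonds have made 35% of their change in bond order at the transition state, on average: by that measure (under 40% early, over 60% late) it is early; where it lies on the way, in per cent of the stretch, is another measure.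

How high is that point, then? The climb comes out as a barrier in electronic energy above the complex of the two partners at B3LYP-D3(BJ)/def2-SVP in the gas phase that comes to 13.8 kcal/mol. Beside it stands a barrier in electronic energy above the complex of the two partners at ωB97M-V/def2-TZVP//B3LYP-D3(BJ)/def2-SVP in the gas phase that comes to 18.3 kcal/mol. The shape there is s-cis: the carbonyl group on C4 has its oxygen on the same side of its bond to C4 as the double bond C3-C4. The path runs in one stage.

Now return to N7-C3 and N5-C4 once more. At 97% of the stretch of the path in which the bonds change the electronic energy at B3LYP-D3(BJ)/def2-SVP in the gas phase is 13.2 kcal/mol below the complex of the two partners, with N7-C3 at 1.49 Å (bond order 0.94), N5-C4 at 1.68 Å (0.83). At 97% of that stretch the path is not yet at its end: the energy there lies 4.6 kcal/mol above the minimum at the product end of the path. Over the whole path, the calculation finds a reaction energy of -17.8 kcal/mol in electronic energy between the minima at the two ends of the path at B3LYP-D3(BJ)/def2-SVP in the gas phase.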